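`c1(ccc2c([c:4]1[NH:3][C:5]([CH:2]1CCN(CC1)S(=O)(=O)c1c(C)cc(cc1C)C)=[O:1])cccc2)C`

The molecule holds a mesityl ring, a piperidine ring and a methylnaphthalene unit. A sulfonyl group joins the mesityl ring to the piperidine nitrogen, and the piperidine carbon C2, opposite that nitrogen, carries the carbonyl carbon C5 of an amide. The amide nitrogen N3 bears the hydrogen H3 and the naphthalene carbon C4, whose neighbouring ring carbon carries a methyl group.

`c1(ccc2c([c:4]1[NH:3][C:5]([CH:2]1CCN(CC1)S(=O)(=O)c1c(C)cc(cc1C)C)=[O:1])cccc2)C`

The step is a turn around the carbon-nitrogen bond in an N-aryl amide. The moving part is the axis C5-N3, which joins the carbonyl carbon to the amide nitrogen. The neural network potential OrbMol v2 yielded energies and geometries.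

The forecaster saw the structures, the kind of step and a remark on the starting form, and no number. It reasoned that the start, with H3 beside O1, was the less favoured amide form, with the aryl group pressed against the branched ring carbon C2, and that this strain placed the start above the end and lowered the barrier measured from it. It took a simple secondary amide rotating from its unfavoured form as the reference. It judged that the ortho methyl and the peri ring held the aryl group almost perpendicular to the amide plane, which left little competition for the nitrogen lone pair at the start. At the transition state, it reasoned, N3 would pyramidalise, its lone pair would leave the carbonyl and overlap partly with the aryl system, and the crowding between C4 and C2 would ease. It set the distant sulfonyl group aside as a weak polar influence. It therefore settled on a barrier somewhat below that of the reference, with C5-N3 stretching toward a single bond and C5-O1 contracting slightly.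

The calculation gives the following account of the motion, taken atom by atom. H3 and C4 trade places: H3 is on the side of O1 at the start, C4 at the end. The torsion angle O1-C5-N3-H3 runs from about -5° at the start to 64° at the saddle point and to about -170° at the end. The dihedral angle O1-C5-N3-C4 is about 180° at the start, -55° at the saddle and about -5° at the end. At the transition state both groups on N3 lean toward O1, one on each face of the carbonyl plane. The angle sum at N3 goes from 360° at the start to about 330° at the transition state and to 358° at the end. What happens at the axis? C5-N3 goes from 1.37 Å through 1.46 Å in the transition state to 1.37 Å. The forecast of 1.44 Å for the axis at the saddle point proved 0.02 Å too short. At the transition state C5-O1 comes to 1.20 Å; it is 1.22 Å at the start and 1.21 Å at the end. C5-C2 moves from 1.52 Å at the start to 1.52 Å in the transition state and to 1.53 Å at the end. Beyond the axis, the group joined through C2-C5 turns as well, and N3-C4 turns as well on the way.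

OrbMol v2 aims to copy ωB97M-V/def2-TZVPD. What does the rotation cost? Energies are gas-phase electronic energy, counted from the first minimum, if nothing else is said. The route from start to end crosses a 12.8 kcal/mol barrier in electronic energy. The path was followed from one starting conformer. On the barrier in electronic energy the forecaster said 14.0 kcal/mol, which is 1.2 kcal/mol too high. The end minus the start is -0.4 kcal/mol in electronic energy, too little to call one the lower. With thermal terms added, this step carries a free energy barrier of 14.1 kcal/mol at 298 K and one atmosphere (low modes after Grimme), and the free energy of the step at 298 K comes to 0.1 kcal/mol. Only one of the two ways over the top was calculated.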